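Student: What happens when this bromine-bearing triazine meets this alkyne, and how high is the barrier?

Tutor: Let us read the drawing slowly, since it tells us a good deal before any calculation. Here is the reaction: `Br[c:8]1nc[cH:4][n:6][n:7]1.CCC(=O)C(C)(C)[C:2]#[CH:1]>>CCC(=O)C(C)(C)[c:2]1[cH:4]cn[c:8](Br)[cH:1]1.[N:6]#[N:7]`. Take the ring of `Br[c:8]1nc[cH:4][n:6][n:7]1`, which has six atoms. C8 carries the bromine and has N7 on one side and an unlabelled ring nitrogen on the other. C4 carries a hydrogen and is bonded to N6, and N6 is bonded to N7, so the two neighbouring nitrogens link C8 and C4. Now the alkyne, `[CH:1]#[C:2]C(C)(C)C(=O)CC`. C1 is the terminal carbon and carries a hydrogen. C2 carries a carbon with two methyl groups, and that carbon is joined to a ketone with an ethyl group.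

Compare the two sides of the arrow. Two bonds form, C8-C1 and C4-C2, and two break, C8-N7 and N6-C4. N6 and N7 leave as dinitrogen. What remains is a new six-membered ring holding C1 and C2, with the bromine still on C8 and the ketone side chain on C2.

The step drawn here, read from left to right, is a Diels-Alder reaction of a triazine or pyridazine with an alkyne in which dinitrogen leaves in the same kinetic step. From the saddle point the path followed at this level leads down to the aromatic ring and dinitrogen and passes the bicyclic adduct's geometry without stopping at a minimum.

Now to the calculation: here the level is B3LYP-D3(BJ)/def2-SVP in the gas phase, energies are told in electronic energy and a barrier is measured from the complex of the two partners, save where something else is named. For the bonds, by bond order is meant the Wiberg bond order in the IAO basis, by charge the IAO charge.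

Where does the transition state lie? The transition state lies at 15% of the stretch of the path in which the bonds change. Take the atoms C8, C1, C4 and C2 next: once 15% of the stretch of the path in which the bonds change lies behind, the electronic energy at B3LYP-D3(BJ)/def2-SVP in the gas phase has come to 27.2 kcal/mol above the complex of the two partners; C8-C1 measures 2.14 Å (bond order 0.37), C4-C2 measures 2.19 Å (0.34), C8-N7 measures 1.39 Å (1.21), N6-C4 measures 1.38 Å (1.26).

How high is the barrier? The calculation gives a barrier that comes to 27.2 kcal/mol above the complex of the two partners, in electronic energy at B3LYP-D3(BJ)/def2-SVP in the gas phase. Beside it stands a barrier that comes to 28.8 kcal/mol above the complex of the two partners, in electronic energy at ωB97M-V/def2-TZVP//B3LYP-D3(BJ)/def2-SVP in the gas phase.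

Do the two new bonds change together or one after the other? Along the path C8-C1 and C4-C2 change together. And how do the bonds that break stand against the new ones? Along the path C8-C1 changes before C8-N7, and along the path C4-C2 changes before N6-C4. By what point has a new bond and a breaking bond each made half of its change? C8-C1 has made half of its change by 26% of the stretch of the path in which the bonds change, and C8-N7 has made half of its change by 67% of that stretch. Seen as a whole, the path runs in two stages through a single transition state, with no minimum between them.

Now look to C8-N7 and N6-C4: once 99% of the stretch of the path in which the bonds change lies behind, the electronic energy at B3LYP-D3(BJ)/def2-SVP in the gas phase has come to 61.1 kcal/mol below the complex of the two partners; C8-C1 measures 1.42 Å (bond order 1.30), C4-C2 measures 1.42 Å (1.30), C8-N7 measures 2.31 Å (0.08), N6-C4 measures 2.27 Å (0.10). The path goes on beyond the point at 99% of that stretch: the energy there is still 35.3 kcal/mol above the minimum at the product end of the path. Across the whole path the calculation finds a reaction energy of -96.4 kcal/mol between the minima at the two ends of the path, in electronic energy at B3LYP-D3(BJ)/def2-SVP in the gas phase.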